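`CC(C)(C)C[C:8]#[CH:5].C[B:9](Cl)[Cl:1]`

Three bonds concern us on this board: C8-B9 and C5-Cl1 have to form and B9-Cl1 has to break, in `CC(C)(C)C[C:8]#[CH:5].C[B:9](Cl)[Cl:1]>>CC(C)(C)C/[C:8](=[CH:5]/[Cl:1])[B:9](C)Cl`. The step drawn here, read from left to right, is a haloboration of an alkyne, boron and the halogen adding to one side over four centres.

Let us read the drawing slowly. C5 is the terminal carbon of the alkyne and carries its hydrogen, while C8 carries the methylene group that leads on to the tert-butyl group. B9 starts with a methyl group and two chlorines. The two chlorines look alike in the drawing, and the label marks the one that travels: Cl1 ends up on C5. On the right, B9 is bonded to C8 and keeps its methyl group and the other chlorine. The hydrogen on C5 stays on that carbon. C8-C5 is drawn as a triple bond on the left and as a double bond on the right.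

We want numbers on the board now, so we agree on our terms. For everything that comes, unless something else is named, barriers are counted from the complex of the two partners and given in electronic energy, in the gas phase, at B3LYP-D3(BJ)/def2-SVP. Also, the bond orders are of Wiberg's kind, in the IAO basis.

Let us walk from left to right and keep the four atoms C8, C5, B9 and Cl1 in view. We put our eyes on B9 and its contact with C8, and on Cl1 and its contact with C5: at 1% of the stretch of the path in which the bonds change, the electronic energy at B3LYP-D3(BJ)/def2-SVP in the gas phase is 7.9 kcal/mol above the complex of the two partners, with C8-B9 at 2.52 Å (bond order 0.09), C5-Cl1 at 2.90 Å (0.00), B9-Cl1 at 1.79 Å (1.12).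

How high does the path go? In the calculation we meet a barrier of 21.6 kcal/mol in electronic energy above the complex of the two partners at B3LYP-D3(BJ)/def2-SVP in the gas phase. Beside it stands a barrier of 23.2 kcal/mol in electronic energy above the complex of the two partners at ωB97M-V/def2-TZVP//B3LYP-D3(BJ)/def2-SVP in the gas phase.

Where on the path does the transition state lie? The transition state comes at 43% of the stretch of the path in which the bonds change.

How far have the three bonds come at that saddle point? The three forming and breaking bonds have made 44% of their change in bond order at the transition state, on average: by that measure (under 40% early, over 60% late) it is central; where it lies on the way, in per cent of the stretch, is another measure.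

Do the three bonds change together or one after the other? C8-B9 reaches half of its change at 34% of the stretch of the path in which the bonds change; C5-Cl1 reaches half of its change at 50% of that stretch; B9-Cl1 reaches half of its change at 52% of that stretch. Along the path C5-Cl1 and B9-Cl1 change together. The path runs in one stage.

Which of the two new bonds has come further at the transition state? At the transition state, C8-B9 is further along than C5-Cl1. For the bond that breaks, we can put the same kind of question to the board. How does B9-Cl1 stand against C8-B9 at that point? C8-B9 is further along than B9-Cl1 at the transition state.

Now we look at Cl1 and its two bonds, C5-Cl1 and B9-Cl1, and at C8-B9 beside them: at 99% of the stretch of the path in which the bonds change, the electronic energy at B3LYP-D3(BJ)/def2-SVP in the gas phase is 2.4 kcal/mol below the complex of the two partners, with C8-B9 at 1.57 Å (bond order 0.94), C5-Cl1 at 1.78 Å (0.99), B9-Cl1 at 2.74 Å (0.10). From the point at 99% of that stretch the energy has 5.7 kcal/mol yet to fall to the minimum at the product end of the path. For the step we have a reaction energy that comes to -8.1 kcal/mol in electronic energy between the minima at the two ends of the path at B3LYP-D3(BJ)/def2-SVP in the gas phase.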